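`O=[c:8]1[o:9][c:2](-c2cccc(-c3cccc(Cl)c3)c2)[n:4][s:6]1`

The bonds we have to break are C2-O9 and S6-C8, and we write them up inside the whole step, `O=[c:8]1[o:9][c:2](-c2cccc(-c3cccc(Cl)c3)c2)[n:4][s:6]1>>O=[C:8]=[O:9].Clc1cccc(-c2cccc([C:2]#[N+:4][S-:6])c2)c1`. Let us read the left side. It is a five-membered ring, closed through C8, O9, C2, N4 and S6, with an exocyclic oxygen on C8 and the chlorine-bearing biaryl group on C2. Cut those two bonds and the ring opens into two fragments. C8 leaves with both its oxygens, and C8-O9 rises to a double bond. C2, N4 and S6 stay on the aryl side as a chain, where C2-N4 rises to a triple bond, with a formal plus on N4 and a formal minus on S6. The step drawn here, read from left to right, is a loss of carbon dioxide from a 1,3,4-oxathiazol-2-one to a nitrile sulfide.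

Where do our structures come from? The saddle point and the minima on both sides were optimised at B3LYP-D3(BJ)/def2-SVP in gas phase, and every other level on our board is a single point on those structures. So we have some open questions. How high is the barrier at the level of the geometry? What does each single point give for this same saddle point, and how far does that number stand from the first one? And what reaction energy belongs to each level?

What follows is electronic energy at B3LYP-D3(BJ)/def2-SVP in the gas phase wherever nothing else is named, with each barrier counted from the reactant at its lowest located minimum. We begin where the structures were found: the climb out of the ring comes to a barrier of 33.8 kcal/mol in electronic energy above the reactant at its lowest located minimum at B3LYP-D3(BJ)/def2-SVP in the gas phase. The same drawing carries a 14.8 kcal/mol reaction energy in electronic energy between the separate, relaxed molecules of the two sides at B3LYP-D3(BJ)/def2-SVP in the gas phase.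

Now we take the single points in the order of their names, one family at a time. The first single point gives a barrier of 34.0 kcal/mol in electronic energy above the reactant at its lowest located minimum at B3LYP/def2-SVP//B3LYP-D3(BJ)/def2-SVP in the gas phase. Its two sides stand at a 9.9 kcal/mol reaction energy in electronic energy between the separate, relaxed molecules of the two sides at B3LYP/def2-SVP//B3LYP-D3(BJ)/def2-SVP in the gas phase. As for the shift, going from B3LYP-D3(BJ)/def2-SVP to B3LYP/def2-SVP//B3LYP-D3(BJ)/def2-SVP, in electronic energy in the gas phase, moves the barrier, counted from the reactant at its lowest located minimum, by 0.2 kcal/mol, which counts as about the same.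

The next single point, with another basis set, has a barrier of 34.5 kcal/mol in electronic energy above the reactant at its lowest located minimum at B3LYP/6-31G(d)//B3LYP-D3(BJ)/def2-SVP in the gas phase. For the two sides we write down a 10.5 kcal/mol reaction energy in electronic energy between the separate, relaxed molecules of the two sides at B3LYP/6-31G(d)//B3LYP-D3(BJ)/def2-SVP in the gas phase. Against our starting level, going from B3LYP-D3(BJ)/def2-SVP to B3LYP/6-31G(d)//B3LYP-D3(BJ)/def2-SVP, in electronic energy in the gas phase, moves the barrier, counted from the reactant at its lowest located minimum, by 0.7 kcal/mol, which counts as about the same.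

The next family on the board, with the basis set of the line before, gives a barrier of 41.4 kcal/mol in electronic energy above the reactant at its lowest located minimum at M06-2X/6-31G(d)//B3LYP-D3(BJ)/def2-SVP in the gas phase. Beside it we note a 20.1 kcal/mol reaction energy in electronic energy between the separate, relaxed molecules of the two sides at M06-2X/6-31G(d)//B3LYP-D3(BJ)/def2-SVP in the gas phase. The shift reads like this: going from B3LYP-D3(BJ)/def2-SVP to M06-2X/6-31G(d)//B3LYP-D3(BJ)/def2-SVP, in electronic energy in the gas phase, raises the barrier, counted from the reactant at its lowest located minimum, by 7.6 kcal/mol.

Its partner with the other basis set has a barrier of 38.2 kcal/mol in electronic energy above the reactant at its lowest located minimum at M06-2X/6-311+G(d,p)//B3LYP-D3(BJ)/def2-SVP in the gas phase. Its two sides stand at a 15.7 kcal/mol reaction energy in electronic energy between the separate, relaxed molecules of the two sides at M06-2X/6-311+G(d,p)//B3LYP-D3(BJ)/def2-SVP in the gas phase. Here, going from B3LYP-D3(BJ)/def2-SVP to M06-2X/6-311+G(d,p)//B3LYP-D3(BJ)/def2-SVP, in electronic energy in the gas phase, raises the barrier, counted from the reactant at its lowest located minimum, by 4.4 kcal/mol.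

The remaining single point uses the basis set of our geometries and has a barrier of 40.5 kcal/mol in electronic energy above the reactant at its lowest located minimum at ωB97X-D/def2-SVP//B3LYP-D3(BJ)/def2-SVP in the gas phase. On the board beside it goes a 19.0 kcal/mol reaction energy in electronic energy between the separate, relaxed molecules of the two sides at ωB97X-D/def2-SVP//B3LYP-D3(BJ)/def2-SVP in the gas phase. And for this line, going from B3LYP-D3(BJ)/def2-SVP to ωB97X-D/def2-SVP//B3LYP-D3(BJ)/def2-SVP, in electronic energy in the gas phase, raises the barrier, counted from the reactant at its lowest located minimum, by 6.7 kcal/mol.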